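`Clc1ccc([NH2+:9][BH3-:8])cc1.C1C[C:3](=[O:6])C1`

Before any numbers, I look at what sits on the reacting atoms. In every member B8 is bonded straight to N9, with three hydrogens on B8 and two on N9, and as drawn N9 carries a formal plus charge and B8 a formal minus charge. H8 is one of the hydrogens on B8, and H9 is one of those on N9. The partner is always the same four-membered ketone, `[O:6]=[C:3]1CCC1`, with C3 as its carbonyl carbon and O6 as its oxygen. The 4-chlorophenyl member is drawn in full as `Clc1ccc([NH2+:9][BH3-:8])cc1.C1C[C:3](=[O:6])C1>>Clc1ccc([NH:9][BH2:8])cc1.C1C[CH:3]([OH:6])C1`.

Reading across that arrow, H9-O6 and H8-C3 form, while H9-N9 and B8-H8 break. C3-O6 drops to a single bond. The ketone ends up as the alcohol `OC1CCC1`, and the boron compound ends up as `[BH2:8][NH:9]c1ccc(Cl)cc1`, with one hydrogen gone from each of N9 and B8.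

Only the group on N9 changes. The other three members are the cyclopropyl member `[BH3-:8][NH2+:9]C1CC1`, the 4-bromophenyl member `[BH3-:8][NH2+:9]c1ccc(Br)cc1` and the methoxymethyl member `[BH3-:8][NH2+:9]COC`. They fall into two pairs. In the 4-chlorophenyl and 4-bromophenyl members N9 is bonded to a benzene ring, with the halogen on the ring carbon opposite N9. In the cyclopropyl and methoxymethyl members N9 is bonded to a saturated carbon: a corner of a three-membered ring in one, and in the other a methylene that carries an oxygen, itself capped by a methyl. In all four the group stands directly on the atom that gives up H9 and one atom away from the atom that gives up H8.

The forecaster reasoned that the hydride move would be the demanding part of the step. It reasoned that density pushed from nitrogen into boron should loosen H8. It thought that aryl groups would do this poorly, because the ring would share the nitrogen lone pair, and that alkyl groups would do it well. The forecaster judged that the two aryl members should have the higher barriers. The forecaster expected that cyclopropyl would give the lowest barrier of the four. It argued that the oxygen in methoxymethyl would drain some density from nitrogen and that this member should land above cyclopropyl but below the aryls. It thought that chlorine would pull somewhat harder than bromine and that the 4-chlorophenyl member should have the highest barrier.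

For the numbers that come next, here the level is ωB97M-V/def2-TZVP//B3LYP-D3(BJ)/def2-SVP in the gas phase, energies are told in electronic energy and a barrier is measured from the separated molecules, save where something else is named. On the barriers: the blind forecast that the barriers would rise in the order the cyclopropyl member, the methoxymethyl member, the 4-bromophenyl member and the 4-chlorophenyl member does not hold: in rising order of the barrier in electronic energy above the separated molecules at ωB97M-V/def2-TZVP//B3LYP-D3(BJ)/def2-SVP in the gas phase: the 4-bromophenyl member, 6.1 kcal/mol, and the 4-chlorophenyl member, 6.1 kcal/mol, and the cyclopropyl member, 6.1 kcal/mol, about the same; the methoxymethyl member, 8.6 kcal/mol. Those four figures give a range of 2.5 kcal/mol between the lowest and the highest value of the barrier in electronic energy above the separated molecules at ωB97M-V/def2-TZVP//B3LYP-D3(BJ)/def2-SVP in the gas phase in the series.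

What else moves from member to member? One candidate is the overall reaction energy. In rising order of the reaction energy in electronic energy between the separate, relaxed molecules of the two sides at ωB97M-V/def2-TZVP//B3LYP-D3(BJ)/def2-SVP in the gas phase: the 4-bromophenyl member, -22.0 kcal/mol, and the 4-chlorophenyl member, -21.8 kcal/mol, about the same; the methoxymethyl member, -18.4 kcal/mol, and the cyclopropyl member, -18.1 kcal/mol, about the same.

Now to the transition state itself, where the charges are IAO charges and the bond orders are of Wiberg's kind, in the IAO basis, at B3LYP-D3(BJ)/def2-SVP. Start with the atom that gives up the proton: in rising order of the charge on N9 at the transition state: the methoxymethyl member, -0.33 e; the 4-bromophenyl member, -0.30 e, and the 4-chlorophenyl member, -0.30 e, and the cyclopropyl member, -0.30 e, about the same. The geometry of the aryl pair has H9-N9 at 1.15 Å and B8-H8 at 1.36 Å at the transition state of the 4-chlorophenyl member and H9-N9 at 1.15 Å and B8-H8 at 1.35 Å at the transition state of the 4-bromophenyl member. The other pair has H9-N9 at 1.14 Å and B8-H8 at 1.37 Å at the transition state of the cyclopropyl member and H9-N9 at 1.15 Å and B8-H8 at 1.35 Å at the transition state of the methoxymethyl member.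

How far along is the step at that point? The transition state is early in all four members. The cyclopropyl member gives a clear view of the two breaking bonds: B8-H8 stands at 48% of its change in bond order at the transition state of the cyclopropyl member, while H9-N9 stands at 29% of its change in bond order. B8-H8 is further along than H9-N9 at the transition state of the cyclopropyl member. The methoxymethyl member has its own figures: B8-H8 stands at 44% of its change in bond order at the transition state of the methoxymethyl member, while H9-N9 stands at 31% of its change in bond order. On the proton's path in that member, H9-O6 and H9-N9 are about equally far along at the transition state of the methoxymethyl member.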